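`[Pd+:2](<-[P:3](c1ccccc1)(C)C)([c:5]1cn2c([N+](=O)[O-])c(nc2c(-c2ccccc2)c1)CS(=O)(=O)c1ccccc1)<-[OH:6][B-:1]([c:4]1ccc(F)cc1)(O)O>>[Pd:2]([c:4]1ccc(F)cc1)([c:5]1cc(-c2ccccc2)c2nc(c([N+]([O-])=O)n2c1)CS(=O)(c1ccccc1)=O)(<-[P:3](C)(C)c1ccccc1)<-[OH:6][B:1](O)O`

Start at the far phenyl ring of the sulfonyl group. Its sulfur carries that ring and a methylene, and the methylene links it to an imidazole ring, where the neighbouring carbon holds a nitro group. A bridgehead nitrogen fuses this ring to a pyridine ring, which bears its own phenyl group, and the pyridine carbon C5 sits on Pd2. The source of the energies and structures is OrbMol v2, a neural network potential. Next, look at what else the metal holds. Pd2 carries dimethylphenylphosphine through P3. Now the boron half: O6 is a hydroxyl oxygen that gives its electrons to Pd2 and stays attached to B1. That boron also holds a pair of hydroxyl groups and a fluorophenyl ring through C4, with the fluorine para to C4. At the start C4 is bound to B1 and already reaches the fourth site on Pd2. So far, that is the whole cast. What happens here is an aryl transfer from boron to palladium (a transmetalation). The traveller is the fluorophenyl ring, and the drawing leaves boric acid on Pd2 through O6 at the end. The bond Pd2-C4 is completed, and C4-B1 is lost.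

The drawing leaves some things open. Which atom faces which around the metal at the top of the barrier? How far along is C4 by then? What happens at B1 as it lets go? And how tall is the barrier?

Take the metal first. Around Pd2, C4 faces P3 and O6 faces C5 at the top of the barrier. At the top of the barrier the angle C5-Pd2-O6 comes to 173°; it is 174° in the starting form and 175° in the final form. Now the travelling carbon. Pd2-C4 moves from 2.31 Å through 2.15 Å at the top of the barrier to 2.04 Å. C4-B1 runs from 1.66 Å in the starting form to 2.02 Å at the top of the barrier. Then on to boron. B1-O6 moves from 1.56 Å in the starting form to 1.47 Å at the top of the barrier and to 1.40 Å in the final form. The sum of the three oxygen-boron-oxygen angles at B1 reads 343° at the top of the barrier, against 329° in the starting form and 360° in the final form. Back on the metal, check the other bonds. Pd2-C5 is 1.99 Å in the starting form, 1.99 Å at the top of the barrier and 1.98 Å in the final form. Pd2-P3 reads 2.29 Å at the top of the barrier, against 2.23 Å in the starting form and 2.36 Å in the final form. The potential aims to copy ωB97M-V in def2-TZVPD.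

Now for the energies. Numbers mean gas-phase electronic energy, counted from the starting minimum, unless noted. The path crosses a saddle point 12.3 kcal/mol above the start in electronic energy. One starting conformer underlies the barrier. With thermal terms added, the same crossing costs 11.4 kcal/mol as the free energy of activation at 298 K (Grimme's treatment of low modes). The final form faces a barrier of 13.8 kcal/mol in electronic energy for the way back. The step ends 1.5 kcal/mol below its start in electronic energy. In free energy at 298 K, end minus start is -2.6 kcal/mol. Just this one step of the cycle was computed.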